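The reacting atoms at the saddle point of `N#Cc1cccc([N:2]=[N+:3]=[N-:6])c1.C[C:9](C=O)=[CH2:1]>>C[C@@:9]1(C=O)[N:6]=[N:3][N:2](c2cccc(C#N)c2)[CH2:1]1` form a ring of five atoms: N2, N3, N6, C9 and C1. As drawn, from left to right, this step is a 1,3-dipolar cycloaddition of an azide to an alkene. The azide chain runs N2, N3, N6, and N2 carries a benzene ring that also bears a cyano group. The alkene has a methylene end, C1, and a substituted end, C9, which carries a methyl group and a formyl group. Two bonds form, N2-C1 and N6-C9. In the drawn structures, C1-C9 drops to a single bond and N2-N3 drops to a single bond. At the saddle point the carbonyl group on C9 is s-cis: its oxygen lies on the same side of its bond to C9 as the double bond C1-C9.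

The saddle point and the minima on both sides were optimised at B3LYP-D3(BJ)/def2-SVP, the geometry's own level. Every other level is a single point on those geometries. How high does the barrier of this step come out at the geometry's own level? How far does the number differ at each of the other levels, and what does the dispersion term do to it? What does the reaction energy come to at each of them? Energies are given in electronic energy at B3LYP-D3(BJ)/def2-SVP in the gas phase and a barrier is counted from the separated molecules, unless something else is named.

The shifts come ahead of the barriers themselves. Two of the other levels lack a dispersion term, and they open the series. The first of the two has a basis set of its own. In electronic energy in the gas phase, the change from B3LYP-D3(BJ)/def2-SVP to B3LYP/6-31G(d)//B3LYP-D3(BJ)/def2-SVP raises the barrier, counted from the separated molecules, by 6.1 kcal/mol (this shift includes the effect of dropping the dispersion correction). The second keeps the basis set of the geometry's own level and differs from it by the dispersion term alone. At B3LYP-D3(BJ)/def2-SVP, in electronic energy, the D3(BJ) dispersion term lowers the barrier, counted from the separated molecules, by 7.1 kcal/mol. Three levels remain; they share one basis set, and each has its own functional. For the first of them, in electronic energy in the gas phase, the change from B3LYP-D3(BJ)/def2-SVP to PBE0-D3(BJ)/def2-TZVP//B3LYP-D3(BJ)/def2-SVP raises the barrier, counted from the separated molecules, by 3.3 kcal/mol. Next, in electronic energy in the gas phase, the change from B3LYP-D3(BJ)/def2-SVP to ωB97M-V/def2-TZVP//B3LYP-D3(BJ)/def2-SVP raises the barrier, counted from the separated molecules, by 6.3 kcal/mol. Closing the series, in electronic energy in the gas phase, the change from B3LYP-D3(BJ)/def2-SVP to ωB97X-D/def2-TZVP//B3LYP-D3(BJ)/def2-SVP raises the barrier, counted from the separated molecules, by 8.2 kcal/mol.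

The barriers themselves now stand in the same order of levels. On the geometries optimised at B3LYP-D3(BJ)/def2-SVP, the saddle point's and those of the minima on both sides, the barrier in electronic energy above the separated molecules in the gas phase comes to 13.8 kcal/mol at B3LYP-D3(BJ)/def2-SVP, 19.9 kcal/mol at B3LYP/6-31G(d), 20.9 kcal/mol at B3LYP/def2-SVP, 17.1 kcal/mol at PBE0-D3(BJ)/def2-TZVP, 20.1 kcal/mol at ωB97M-V/def2-TZVP and 22.0 kcal/mol at ωB97X-D/def2-TZVP.

Now the reaction energies, again in the same order, with the geometry's own level at the head. For the step as drawn, the calculation has a reaction energy that comes to -25.0 kcal/mol in electronic energy between the separate, relaxed molecules of the two sides at B3LYP-D3(BJ)/def2-SVP in the gas phase. Next stand a reaction energy that comes to -19.3 kcal/mol in electronic energy between the separate, relaxed molecules of the two sides at B3LYP/6-31G(d)//B3LYP-D3(BJ)/def2-SVP in the gas phase and a reaction energy that comes to -18.3 kcal/mol in electronic energy between the separate, relaxed molecules of the two sides at B3LYP/def2-SVP//B3LYP-D3(BJ)/def2-SVP in the gas phase. The levels that share one basis set give a reaction energy that comes to -27.8 kcal/mol in electronic energy between the separate, relaxed molecules of the two sides at PBE0-D3(BJ)/def2-TZVP//B3LYP-D3(BJ)/def2-SVP in the gas phase, then a reaction energy that comes to -27.9 kcal/mol in electronic energy between the separate, relaxed molecules of the two sides at ωB97M-V/def2-TZVP//B3LYP-D3(BJ)/def2-SVP in the gas phase. Closing the series is a reaction energy that comes to -25.4 kcal/mol in electronic energy between the separate, relaxed molecules of the two sides at ωB97X-D/def2-TZVP//B3LYP-D3(BJ)/def2-SVP in the gas phase.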